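`C[C:7]#[N+:5][CH2-:9].CC(C)[C:1]#[CH:4]`

I have to make two new carbon-carbon bonds, and no bond has to break outright: C7 and C9 of `C[C:7]#[N+:5][CH2-:9]` must each bond to one of C1 and C4 of `CC(C)[C:1]#[CH:4]`. I read the ends of the first molecule. C7 carries the methyl group and is triply bonded to the positively charged N5. C9 is a methylene end with the formal negative charge, and it hangs on N5. So the chain of C7, N5 and C9 offers two carbon ends. Now the second molecule. C1 bears the isopropyl group. C4 bears a hydrogen and nothing else. C1-C4 is drawn triple here and double in either product, and so is C7-N5 of the first molecule.

Two ends can meet two ends in two ways, and I write out both. In one pairing, C7-C4 forms and C9-C1 forms. This is the substituted carbon at unsubstituted carbon path: C7, with its methyl group, lands on C4. As drawn, it is `C[C:7]#[N+:5][CH2-:9].CC(C)[C:1]#[CH:4]>>CC(C)[C:1]1=[CH:4][C:7](C)=[N:5][CH2:9]1`, and it leads to `C[C:7]1=[N:5][CH2:9][C:1](C(C)C)=[CH:4]1`. In the other pairing, C7-C1 forms and C9-C4 forms. This is the substituted carbon at substituted carbon path: C7 lands on C1, the carbon with the isopropyl group. As drawn, it is `C[C:7]#[N+:5][CH2-:9].CC(C)[C:1]#[CH:4]>>CC(C)[C:1]1=[CH:4][CH2:9][N:5]=[C:7]1C`, and it leads to `CC1=NCC=C1C(C)C`. Each product has a five-membered ring with one nitrogen in it. The methyl and isopropyl groups stay attached where they started. The two products differ in where the isopropyl group stands on the ring.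

That gives me my list of questions. At each transition state, how far has each new bond come? How high is each barrier, counted from the same two molecules? Which path has the smaller barrier? What do the charges on the two alkyne carbons look like? I leave all of these open and take them in turn.

I start with the substituted carbon at unsubstituted carbon path. Charges are IAO charges and bond orders are Wiberg bond orders in the IAO basis, at B3LYP-D3(BJ)/def2-SVP. I look straight at the two new bonds. C7-C4 stands at 18% of its change in bond order at the transition state of the substituted carbon at unsubstituted carbon path, and C9-C1 stands at 19% of its change in bond order. Now I ask the same thing of the other pairing. C7-C1 stands at 19% of its change in bond order at the transition state of the substituted carbon at substituted carbon path, and C9-C4 stands at 20% of its change in bond order.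

Next come the heights. What follows is electronic energy at ωB97M-V/def2-TZVP on geometries from B3LYP-D3(BJ)/def2-SVP in the gas phase, with each barrier counted from the separated molecules, wherever nothing else is named. Both paths start from the same two molecules, and I can set them side by side. Going from the substituted carbon at substituted carbon path to the substituted carbon at unsubstituted carbon path raises the barrier in electronic energy above the separated molecules at ωB97M-V/def2-TZVP//B3LYP-D3(BJ)/def2-SVP in the gas phase by 1.1 kcal/mol, from 8.4 kcal/mol to 9.5 kcal/mol. At this fork, the substituted carbon at substituted carbon path is favoured over the substituted carbon at unsubstituted carbon path, of the paths computed.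

Now I turn to what tells the two saddle points apart, one question at a time. Do the two new bonds keep pace on each path? C9-C1 and C7-C4 are about equally far along at the transition state of the substituted carbon at unsubstituted carbon path. C9-C4 and C7-C1 are about equally far along at the transition state of the substituted carbon at substituted carbon path. How far along its path does each saddle point stand? The transition state is early in both paths.

I move to the atoms of the chain. The two paths are about the same in the charge on C7 and the charge on C9, all at the transition state. That leaves the alkyne carbons, where the two pairings differ. For one pairing, the calculation has C4 with a charge of -0.26 e at the transition state of the substituted carbon at unsubstituted carbon path and C1 with a charge of -0.07 e. The other pairing has C4 with a charge of -0.28 e at the transition state of the substituted carbon at substituted carbon path and C1 with a charge of -0.05 e.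

What about the two products, measured against the starting molecules? The reaction energy in electronic energy between the separate, relaxed molecules of the two sides at ωB97M-V/def2-TZVP//B3LYP-D3(BJ)/def2-SVP in the gas phase on the substituted carbon at substituted carbon path, -96.1 kcal/mol, and that on the substituted carbon at unsubstituted carbon path, -96.6 kcal/mol, are about the same. How far does the gap hang on the method? The barrier in electronic energy above the separated molecules at B3LYP-D3(BJ)/def2-SVP in the gas phase on the substituted carbon at substituted carbon path, 6.1 kcal/mol, and that on the substituted carbon at unsubstituted carbon path, 6.9 kcal/mol, are about the same.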